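Two aldehydes meet the same chlorinated ring here, and the reaction of the first is drawn as `Cl[C:7]1=[CH:4][CH:2]=[CH:5]C1.FC(F)[CH:8]=[O:1]>>FC(F)[C@@H:8]1[C@@:7]2(Cl)C[C@H:5]([CH:2]=[CH:4]2)[O:1]1`. The ring `Cl[C:7]1=[CH:4][CH:2]=[CH:5]C1` carries chlorine on C7, one end of its diene, while C5, the other end, bears a hydrogen. The aldehyde `[O:1]=[CH:8]C(F)F` has a difluoromethyl group on its carbonyl carbon C8, and its counterpart `CCC[CH:8]=[O:1]` has a propyl group there. Two bonds form, C7-C8 and C5-O1, so the group that varies sits directly on an atom that gains a bond. Within the ring, C4-C2 rises to a double bond while C7-C4 and C2-C5 drop to single bonds, and C8-O1 drops to a single bond.

The forecaster reasoned that the ring would give electrons and the carbonyl would accept them. It expected the propyl chain to release electrons weakly and leave C8 a poorer electrophile. The two fluorines should pull electron density through the bonds and make C8 much more electrophilic. The forecaster judged that this electronic pull would decide the comparison. It expected the difluoromethyl member to have the lower barrier by a definite gap.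

The setting, unless another is named: electronic energy, ωB97M-V/def2-TZVP//B3LYP-D3(BJ)/def2-SVP, the gas phase, with a barrier measured from the separated molecules. The blind forecast that the difluoromethyl member would have the lower barrier holds: the barrier in electronic energy above the separated molecules at ωB97M-V/def2-TZVP//B3LYP-D3(BJ)/def2-SVP in the gas phase for the difluoromethyl member, 14.9 kcal/mol, is lower than that for the propyl member, 20.8 kcal/mol. In the calculation, the barrier in electronic energy above the separated molecules at ωB97M-V/def2-TZVP//B3LYP-D3(BJ)/def2-SVP in the gas phase of the propyl member lies 5.9 kcal/mol above that of the difluoromethyl member. For the size of that difference, the blind forecast of 3.5 kcal/mol for the gap by which the difluoromethyl member would lie below the other, both barriers taken in electronic energy above the separated molecules at ωB97M-V/def2-TZVP//B3LYP-D3(BJ)/def2-SVP in the gas phase, came out 2.4 kcal/mol too small.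

What do the two transition states look like? At each, the reacting atoms form a ring of six atoms, and the shape is endo with respect to the group on C8. The charges are IAO charges and the bond orders are of Wiberg's kind, in the IAO basis, at B3LYP-D3(BJ)/def2-SVP. The place to begin is the atom that carries the change: the charge on C8 at the transition state of the difluoromethyl member, 0.12 e, is more negative than that at the transition state of the propyl member, 0.16 e. The two new bonds and the remaining reacting atoms come next. The two members are about the same in the share of its change in bond order that C7-C8 has made, the share of its change in bond order that C5-O1 has made, the charge on C7, the charge on C5 and the charge on O1, all at the transition state. For the position of the saddle point along the path, the transition state is central in both members.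

Where the step ends is a separate question. The reaction energy in electronic energy between the separate, relaxed molecules of the two sides at ωB97M-V/def2-TZVP//B3LYP-D3(BJ)/def2-SVP in the gas phase for the difluoromethyl member, -17.3 kcal/mol, is lower than that for the propyl member, -12.3 kcal/mol. The barriers can also be set side by side once more: the barrier in electronic energy above the separated molecules at B3LYP-D3(BJ)/def2-SVP in the gas phase for the propyl member, 17.0 kcal/mol, is higher than that for the difluoromethyl member, 10.7 kcal/mol.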